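What can be read off the drawing before any number is asked for? The reactant `C[CH:1]([CH:9]=O)[C:5](=O)[NH2:7]` has a central methine carbon, C1, which bears a methyl group, a formyl group whose carbon is C9, and a primary amide group whose carbonyl carbon is C5 and whose nitrogen is N7. The products are `C[CH:1]=[C:5]=O` and `O=[CH:9][NH2:7]`. Four bonds must be redrawn for that. N7-C9 forms. C1-C9 breaks. C5-N7 breaks. C1-C5 rises to a double bond. The four reacting atoms C1, C5, N7 and C9 close a ring of four atoms at the transition state.

What would one guess from this alone? The forecaster reasoned that a four-membered ring of reacting atoms with a weakly nucleophilic amide nitrogen should be costly, and it expected a high barrier. The forecaster thought that the lone pair of N7 would lean onto the aldehyde carbon C9 before the cleavages set in. The amide bond C5-N7 was expected to loosen last, so N7-C9 should change earlier than C5-N7. The forecaster argued that the bond breaking carries the cost and trails the addition, so the saddle point should be late. It pictured a path in two stages: an addition of nitrogen at C9 would come first, and the rupture of the two single bonds would come second.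

Each of these claims needs a number. What must be fixed before any number is trusted? The conventions come first: the level is B3LYP-D3(BJ)/def2-SVP in the gas phase and the energies are given in electronic energy, unless something else is named; a barrier is counted from the minimum at the reactant end of the path. For the bonds, the bond orders are of Wiberg's kind, in the IAO basis and the charges are IAO charges.

The top of the path is the place to look at all three forming or breaking bonds of the ring at once. The calculation gives the following there: at 45% of the stretch of the path in which the bonds change the electronic energy at B3LYP-D3(BJ)/def2-SVP in the gas phase is 58.6 kcal/mol above the minimum at the reactant end of the path, with N7-C9 at 1.65 Å (bond order 0.68), C1-C9 at 2.12 Å (0.40), C5-N7 at 1.55 Å (0.78). How high is that as a barrier? The calculation gives a barrier of 58.6 kcal/mol in electronic energy above the minimum at the reactant end of the path at B3LYP-D3(BJ)/def2-SVP in the gas phase, and beside it stands a barrier of 60.4 kcal/mol in electronic energy above the minimum at the reactant end of the path at ωB97M-V/def2-TZVP//B3LYP-D3(BJ)/def2-SVP in the gas phase. On the height: the blind forecast of 50.0 kcal/mol for the barrier in electronic energy above the minimum at the reactant end of the path at B3LYP-D3(BJ)/def2-SVP in the gas phase came out 8.6 kcal/mol too low.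

Where on the path does this saddle point stand? On the position: the blind forecast that the transition state would be late does not hold: judged by how far the bond changes have come, the transition state is central.

Next, what is left of the old bonds on the product side, and how does the new bond to nitrogen stand there? According to the calculation, at 75% of the stretch of the path in which the bonds change the electronic energy at B3LYP-D3(BJ)/def2-SVP in the gas phase is 49.0 kcal/mol above the minimum at the reactant end of the path, with N7-C9 at 1.44 Å (bond order 1.00), C1-C9 at 2.57 Å (0.07), C5-N7 at 1.91 Å (0.36).

Does the path show a pause between an addition and a cleavage? On the shape: the blind forecast that the path would run in two stages does not hold: the path has a single stage.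

One question remains, that of the sequence of the bond to C9 and the amide bond. On the sequence: the forecast that N7-C9 would change before C5-N7 along the path has the numbers leaning its way: they put N7-C9 ahead, though not by enough on every measure for a firm call.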